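`COC[S@:2](C)=O.Clc1ccc([C:9](=[O:5])[O:8][OH:1])cc1`

Sulfur S2 in `COC[S@:2](C)=O` carries a methyl group, a methoxymethyl group and one doubly bonded oxygen, and it is drawn as a stereocentre. The methoxymethyl group joins S2 through its methylene carbon, and its ether oxygen stands one atom away from the sulfur. In `[O:5]=[C:9]([O:8][OH:1])c1ccc(Cl)cc1` the carbon C9 stands on a benzene ring with a chlorine para to it. C9 carries the carbonyl oxygen O5 and the oxygen O8, and O8 is linked through the peroxide bond O1-O8 to the terminal oxygen O1, which bears the hydrogen H1. The reaction as drawn is `COC[S@:2](C)=O.Clc1ccc([C:9](=[O:5])[O:8][OH:1])cc1>>COC[S@:2](C)(=O)=[O:1].Clc1ccc([C:9]([OH:5])=[O:8])cc1`. The step drawn here, read from left to right, is an oxidation of a sulfoxide to a sulfone by a peracid. The barrier is computed for the neutral sulfoxide and the neutral peracid in the gas phase, so it gives no rate, and this step alone does not show how a sulfoxide compares with its sulfide. Two bonds form and two break. S2-O1 is the new bond at sulfur. O1-O8 breaks, and O1 leaves the peracid for S2. O1-H1 breaks as well, and H1 passes to O5, where H1-O5 is a new bond. O8-C9 rises to a double bond and C9-O5 drops to a single bond. The new sulfone `COC[S:2](C)(=O)=[O:1]` has two oxygens on S2, one of them O1, and the new acid `[O:8]=[C:9]([OH:5])c1ccc(Cl)cc1` has O8 as its carbonyl oxygen and O5 as a hydroxyl oxygen bearing the former H1. Counted from the separated molecules: electronic energies, gas phase, geometries from B3LYP-D3(BJ)/def2-SVP throughout. This step's barrier reads 19.3 kcal/mol at M06-2X/def2-TZVP and 15.9 kcal/mol at ωB97M-V/def2-TZVP, a move by -3.4 kcal/mol. The class's own record, 44 steps computed alike: a median move of -3.4 kcal/mol, eight of ten from -3.8 kcal/mol to -3.1 kcal/mol: this step lies inside that span. What carries over to a next step computed alike is the barrier at M06-2X/def2-TZVP plus the class's median, with an allowance of 0.4 kcal/mol, as an estimate of the barrier at ωB97M-V/def2-TZVP: it held in eight of ten or more of these steps. Left as it stands, this step's 19.3 kcal/mol at M06-2X/def2-TZVP lies 3.4 kcal/mol from its barrier at ωB97M-V/def2-TZVP; once the median is added the distance is 0.0 kcal/mol (the sum: 15.9 kcal/mol): within the allowance. This step is itself among the 44 steps counted.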